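`O=[C:3]=[CH:4]F.C1CC([CH:5]=[O:7])C1`

Notes for later: one aldehyde, four ketenes. Start with the atoms. The aldehyde stays the same throughout, `[O:7]=[CH:5]C1CCC1`: C5 is its carbonyl carbon, bearing one hydrogen and sitting directly on the cyclobutane ring, and O7 is its carbonyl oxygen. On the other partner, C3 is the central ketene carbon, with its own oxygen and C4 as its only neighbours. C4 carries one hydrogen and the group that varies, which puts that group right on a reacting atom. The fluoro member starts from `O=[C:3]=[CH:4]F`, the bromo member from `O=[C:3]=[CH:4]Br`, the chloro member from `O=[C:3]=[CH:4]Cl` and the methyl member from `C[CH:4]=[C:3]=O`. Three of them put a single halogen atom on C4, and the methyl member puts a carbon there.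

The labelled scheme for the fluoro member is `O=[C:3]=[CH:4]F.C1CC([CH:5]=[O:7])C1>>O=[C:3]1[C@H:4](F)[C@@H:5](C2CCC2)[O:7]1`, and the other three run the same way. In every member C4-C5 forms and C3-O7 forms, while C4-C3 drops to a single bond and C5-O7 drops to a single bond. The product is a new four-membered ring of three carbons and one oxygen, in the fluoro case `O=C1O[C@H](C2CCC2)[C@H]1F`. The cyclobutane ring comes through unchanged as a substituent.

What would one guess from these drawings alone? The forecaster reasoned that the aldehyde oxygen O7 would act as the nucleophile, with its lone pair engaging a low-lying empty orbital centred on C3. It thought that the barrier would drop the further that orbital was pulled down. All three halogens were expected to withdraw electron density from the ketene and leave C3 poorer in electrons than an alkyl group would. Fluorine should be the strongest inductive acceptor and the smallest group, and the forecaster expected it to give the lowest barrier. Chlorine should come next, weaker in withdrawal and larger. Bromine should be weaker and larger again. The methyl group was expected to donate electron density into the ketene and raise the acceptor orbital on C3. It was also expected to add size at C4. The forecaster concluded that methyl would have the highest barrier, and that the barriers would rise in the order fluoro, chloro, bromo, methyl.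

Time for the calculation. The level is ωB97M-V/def2-TZVP//B3LYP-D3(BJ)/def2-SVP in the gas phase and the energies are given in electronic energy, unless something else is named; a barrier is counted from the separated molecules. On the barrier order: the blind forecast that the barriers would rise in the order the fluoro member, the chloro member, the bromo member and the methyl member holds: in rising order of the barrier in electronic energy above the separated molecules at ωB97M-V/def2-TZVP//B3LYP-D3(BJ)/def2-SVP in the gas phase: the fluoro member, 10.5 kcal/mol; the chloro member, 15.6 kcal/mol; the bromo member, 17.0 kcal/mol; the methyl member, 22.0 kcal/mol. The whole series spans a range of 11.5 kcal/mol between the lowest and the highest value of the barrier in electronic energy above the separated molecules at ωB97M-V/def2-TZVP//B3LYP-D3(BJ)/def2-SVP in the gas phase in the series.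

Which other quantity moves with the barrier? Start at the transition state, with the length of C4-C5. In rising order of the length of C4-C5 at the transition state: the bromo member, 2.42 Å, and the methyl member, 2.44 Å, and the chloro member, 2.45 Å, about the same; the fluoro member, 2.49 Å. On the oxygen side, in rising order of the length of C3-O7 at the transition state: the bromo member, 1.66 Å, and the chloro member, 1.66 Å, and the methyl member, 1.67 Å, about the same; the fluoro member, 1.75 Å.

A note on bookkeeping before going on: the bond orders are of Wiberg's kind, in the IAO basis, at B3LYP-D3(BJ)/def2-SVP. How far has each new bond come at the saddle point? C4-C5 has covered 22% of the way to its product bond order at the transition state of the fluoro member, and C4-C5 has covered 27% of the way to its product bond order at the transition state of the bromo member. Next, C4-C5 has covered 26% of the way to its product bond order at the transition state of the chloro member, and C4-C5 has covered 30% of the way to its product bond order at the transition state of the methyl member. Turning to C3-O7, in rising order of the share of its change in bond order that C3-O7 has made at the transition state: the fluoro member, 40%; the chloro member, 49%, and the bromo member, 50%, and the methyl member, 51%, about the same.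

Where does each saddle point sit along the path? The transition state of the fluoro member is early, the transition state of the bromo member is early, and the transition state of the chloro member is early. For the last of the four, the transition state of the methyl member is central.

Now the reaction energies. In rising order of the reaction energy in electronic energy between the separate, relaxed molecules of the two sides at ωB97M-V/def2-TZVP//B3LYP-D3(BJ)/def2-SVP in the gas phase: the fluoro member, -46.4 kcal/mol; the chloro member, -39.5 kcal/mol; the bromo member, -38.2 kcal/mol; the methyl member, -36.0 kcal/mol. Does the reaction energy go along with the barrier here? Among the four members, the reaction energy between the separate, relaxed molecules of the two sides rises with the barrier in electronic energy above the separated molecules at ωB97M-V/def2-TZVP//B3LYP-D3(BJ)/def2-SVP in the gas phase.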